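The groups at the reacting atoms can be read from the drawn reaction, `CN(C)C(=O)[C:1](/[CH:2]=[CH:7]\[CH:9]=[CH:3]\C)=[C:5]=O>>CN(C)C(=O)[C:1]1=[CH:2][CH:7]=[CH:9][C@H:3](C)[C:5]1=O`. As drawn, from left to right, this step is a six-electron ring closure of a dienylketene to a cyclohexa-2,4-dienone. In the reactant, C5 is the ketene carbon: it bears the oxygen through a double bond and is doubly bonded to C1. C1 carries the dimethylamide group, attached through its carbonyl carbon, and the four-carbon chain C2, C7, C9, C3, which is drawn with double bonds at C2-C7 and C9-C3 and a single bond at C7-C9. The chain ends at C3, which bears one hydrogen and a methyl group; C2, C7 and C9 each bear one hydrogen. The one bond that forms is C5-C3, which joins the ketene carbon to the chain end. C5-C1 drops to a single bond, C2-C7 drops to a single bond and C9-C3 drops to a single bond, while C1-C2 rises to a double bond and C7-C9 rises to a double bond. The product has a new six-membered ring, closed by C5-C3: C5 is now a ring carbonyl carbon, C1 a doubly bonded ring carbon bearing the dimethylamide group, and C3 a stereocentre bearing hydrogen and the methyl group. Both barriers are electronic energies in the gas phase, counted from the reactant at its lowest located minimum, on geometries from B3LYP-D3(BJ)/def2-SVP. The barrier of this step: 9.1 kcal/mol at B3LYP-D3(BJ)/def2-SVP; 10.6 kcal/mol at B3LYP-D3(BJ)/def2-TZVP; the move, +1.5 kcal/mol. The 115 steps of its class computed alike show +1.3 kcal/mol in the median for that change, eight of ten between +0.9 kcal/mol and +1.8 kcal/mol: this step lies inside that span. Take the barrier at B3LYP-D3(BJ)/def2-SVP of a next step computed alike and add the median of its class; the barrier at B3LYP-D3(BJ)/def2-TZVP should lie within 0.5 kcal/mol of that: eight of ten or more of the counted steps lay inside. If nothing is added, this step's barrier at B3LYP-D3(BJ)/def2-SVP is 1.5 kcal/mol off the one at B3LYP-D3(BJ)/def2-TZVP; with the median added the sum reads 10.4 kcal/mol and misses by 0.2 kcal/mol: within the allowance. This step is itself among the 115 steps counted.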